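Question: what barrier and what transition state belong to the step `C[S@@:3](=[O:6])[C:9](C)(Cc1cccnc1)[CH3:8]>>C[S:3][OH:6].C[C:9](Cc1cccnc1)=[CH2:8]`?

The forecaster could see the structures, the bonds that change, the level and the medium; it could see no number of the calculation. The step drawn here, read from left to right, is a sulfoxide syn elimination.

The drawing can be read as follows. S3 carries O6 and a methyl group, and it is bonded to C9. C9 is a quaternary carbon: besides S3 it bears a methyl group, a methylene leading to a pyridine ring, and C8, a methyl carbon that holds H8. Two bonds break, H8-C8 and C9-S3, and one forms, H8-O6. On the right-hand side, C8-C9 has become a double bond, S3-O6 has dropped from a double to a single bond, and O6 carries the former H8.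

The forecaster pictured O6 reaching back to H8 on C8 during the stretching of C9-S3, in one cyclic shift of electrons. The forecaster reasoned that the barrier would mostly be the cost of loosening two single bonds before the new double bond was established. The forecaster judged C9-S3 to be a weak tertiary bond that should give way readily. It thought that the substituents on the new double bond should stabilize it reasonably well. The forecaster thought the pyridine ring too remote to exert much electronic influence. The forecaster argued that the unactivated methyl group should offer no special acidity, so the barrier should not be unusually low. The forecaster inferred one figure for the barrier from these points.

For the geometry, the forecaster assumed that H8 would be roughly midway in flight at the transition state. It expected H8-C8 to be clearly lengthened and H8-O6 to remain clearly beyond its final length. It reasoned that the hydrogen transfer should be nearly symmetric. The forecaster concluded that the transition state should be central.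

The calculation locates a saddle point with a single imaginary frequency of 1027i cm-1, and the path runs in one stage. H8-O6 makes up 53% of the stretching of the three forming and breaking bonds in the imaginary mode, H8-C8 makes up 47% of the stretching of the three forming and breaking bonds in the imaginary mode and C9-S3 makes up 1% of the stretching of the three forming and breaking bonds in the imaginary mode.

Now the distances, taken bond by bond. The reactant holds H8 on C8 with H8-C8 measuring 1.10 Å at the reactant end of the path, and the saddle point then has H8-C8 measuring 1.32 Å at the transition state. The forecast of 1.38 Å for H8-C8 is 0.06 Å longer than the calculated value and counts as a hit. On the oxygen side, the product has H8-O6 measuring 0.98 Å at the product end of the path, and the optimised saddle point has H8-O6 measuring 1.30 Å at the transition state. The forecast of 1.27 Å for H8-O6 is 0.03 Å shorter than the calculated value and counts as a hit. The third bond goes from C9-S3 measuring 1.91 Å at the reactant end of the path to C9-S3 measuring 2.50 Å at the transition state.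

The electronic description comes next. Charges are IAO charges and bond orders are Wiberg bond orders in the IAO basis, at B3LYP-D3(BJ)/def2-SVP. The saddle point has an H8-O6 bond order of 0.40 at the transition state, an H8-C8 bond order of 0.50 and a C8-C9 bond order of 1.34. The bond order of C9-S3 at the transition state, 0.35, is smaller than that of H8-C8, 0.50. S3 has a charge of 1.00 e on S3 at the reactant end of the path and then a charge of 0.59 e on S3 at the transition state. O6 has a charge of -0.88 e on O6 at the reactant end of the path and then a charge of -0.70 e on O6 at the transition state. C9 has a charge of -0.06 e on C9 at the reactant end of the path and then a charge of 0.08 e on C9 at the transition state.

How far has each bond come? H8-O6 stands at 47% of its change in bond order, H8-C8 stands at 49% of its change in bond order and C9-S3 stands at 56% of its change in bond order. The three forming and breaking bonds have made 51% of their change in bond order on average, and the structure has a synchronicity of 0.95 at the transition state. Along the path H8-C8 and H8-O6 change together, and at the transition state, H8-C8 and H8-O6 are about equally far along. As to the look of the transition state, the blind forecast that the transition state would be central holds: the transition state is central.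

That leaves the energies. Unless something else is named, an energy here is a free energy (harmonic, 1 atm) at ωB97M-V/def2-TZVP on geometries from B3LYP-D3(BJ)/def2-SVP in the gas phase and a barrier is counted from the reactant at its lowest located minimum. For the whole step, the calculation gives a reaction energy that comes to 2.0 kcal/mol in free energy (harmonic, 1 atm) between the separate, relaxed molecules of the two sides at ωB97M-V/def2-TZVP//B3LYP-D3(BJ)/def2-SVP in the gas phase. The surrounding medium comes next. The barrier, counted from the reactant at its lowest located minimum, rises by 2.2 kcal/mol on the way from the gas phase into a conductor-like polarizable continuum model of acetonitrile, at B3LYP-D3(BJ)/def2-SVP, in electronic energy. The barrier, counted from the reactant at its lowest located minimum, rises by 1.3 kcal/mol on the way from the gas phase into the SMD (solvation model based on density) continuum model of acetonitrile, at B3LYP-D3(BJ)/def2-SVP, in electronic energy. The barrier, counted from the reactant at its lowest located minimum, rises by 1.1 kcal/mol on the way from the gas phase into a conductor-like polarizable continuum model of toluene, at B3LYP-D3(BJ)/def2-SVP, in electronic energy. The barrier, counted from the reactant at its lowest located minimum, moves by 0.2 kcal/mol on the way from the gas phase into the SMD (solvation model based on density) continuum model of toluene, at B3LYP-D3(BJ)/def2-SVP, in electronic energy: the two values count as about the same. Back in the gas phase, the answer to the question of height is this: in the calculation, one set of structures, the saddle point and the minima on both sides as optimised at B3LYP-D3(BJ)/def2-SVP, gives a barrier in free energy (harmonic, 1 atm) above the reactant at its lowest located minimum in the gas phase of 19.2 kcal/mol at B3LYP-D3(BJ)/def2-SVP, 29.3 kcal/mol at M06-2X/def2-TZVP, 21.6 kcal/mol at PBE0-D3(BJ)/def2-SVP, 25.1 kcal/mol at ωB97X-D/6-311+G(d,p) and 30.5 kcal/mol at ωB97M-V/def2-TZVP. The blind forecast of 27.0 kcal/mol for the barrier in free energy (harmonic, 1 atm) above the reactant at its lowest located minimum at ωB97M-V/def2-TZVP//B3LYP-D3(BJ)/def2-SVP in the gas phase lies 3.5 kcal/mol under the calculated value.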